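`[Pd+:3](<-[P:5](C)(c1ccccc1)C)(<-[OH:1][B-:4](O)([c:2]1ccc(F)cc1)O)[c:6]1c(ccc(c1F)CN1CCC2(CC1)NCCc1c3cc(ccc3[nH]c12)OC)F`

Pd3 keeps P5 and the ring at C6, and O1 stays on both Pd3 and B4. The ring at C6 carries two fluorines beside that carbon. Its tail also rides along untouched: a methylene leads to a piperidine nitrogen, and a spiro carbon joins that piperidine to a methoxy-bearing tetrahydrocarboline.

Here is the step: `[Pd+:3](<-[P:5](C)(c1ccccc1)C)(<-[OH:1][B-:4](O)([c:2]1ccc(F)cc1)O)[c:6]1c(ccc(c1F)CN1CCC2(CC1)NCCc1c3cc(ccc3[nH]c12)OC)F>>[Pd:3](<-[P:5](c1ccccc1)(C)C)([c:6]1c(F)c(ccc1F)CN1CCC2(CC1)NCCc1c2[nH]c2c1cc(OC)cc2)(<-[OH:1][B:4](O)O)[c:2]1ccc(F)cc1`.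

The step is the transmetalation of an aryl boronate to palladium.

I want the shape and the energies at three points.

The energies and geometries were taken from a neural network potential named OrbMol v2.

I read the start first. Pd3 carries P5, C6 and O1. B4 carries O1, two hydroxyl groups and a fluorophenyl ring. P5 belongs to dimethylphenylphosphine. The fluorophenyl ring is the group that moves. Pd3-C2 forms and C2-B4 breaks. At the start C2 is bound to B4 and already reaches the fourth site on Pd3. At the end, B4 holds its three oxygens alone, and the neutral boron fragment hangs on Pd3 through O1.

The drawing leaves me several questions. How far has C2 travelled toward Pd3 at the top of the path? At the transition state Pd3-C2 reads 2.15 Å; it is 2.31 Å in the first minimum and 2.03 Å in the second minimum. Has the ring let go of boron by then? In the first minimum C2-B4 is 1.66 Å, at the saddle point 1.99 Å. How does the shape at B4 answer? The total of the angles between the oxygens at B4 reads 341° at the transition state, against 329° in the first minimum and 360° in the second minimum. Which groups sit across from each other on Pd3? Around Pd3, C2 faces P5 and O1 faces C6 in the transition structure. How straight does the line through Pd3 stay? In the first minimum the angle C6-Pd3-O1 is 174°, at the saddle point 168°, in the second minimum 170°. What do the two groups that stay on Pd3 do? Pd3-C6 is 1.99 Å at all three points. In the first minimum Pd3-P5 is 2.22 Å, at the transition state 2.29 Å, in the second minimum 2.37 Å.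

Now I turn to the energies, and I want their footing clear.

The potential stands in for ωB97M-V/def2-TZVPD.

I keep both ends of the path in view.

Gas-phase electronic energy is meant, counted from the first minimum.

The climb costs a 12.2 kcal/mol barrier.

The path was traced from one starting conformer.

Does the end lie below the start? The end lies 4.0 kcal/mol below the start. The same profile gives a return barrier of 16.2 kcal/mol.

Only this step of the coupling was computed, starting from the bound boronate.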